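Start with the groups at the reacting atoms, and read them off the reaction as drawn: `C/[N:9]=[C:8](\C)[CH-:6][N+:2]#[C:4]c1ccccc1F>>C[n:9]1[c:8](C)[cH:6][n:2][c:4]1-c1ccccc1F`. As drawn, from left to right, this step is a ring closure of a C-imidoyl nitrile ylide to an imidazole. What sits on C4? An ortho-fluorophenyl group, and C4 is triple-bonded to N2 as drawn. N2 carries the formal positive charge and bears no group of its own. Its other neighbour, C6, carries the formal negative charge and one hydrogen. Next comes C8, with a methyl group, and C8 is double-bonded to N9, which bears a methyl group as well. None of the bonds in the aryl ring changes.

Now trace the chain: you have five atoms in a row, N9, C8, C6, N2 and C4. Where are its two ends? N9 stands at one end and C4 at the other, so a bond between them closes a ring.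

Which bonds change, then? C4-N9 forms, and that is the one new bond of the step. No bond breaks as drawn; three bonds change their order. C4-N2, triple in the reactant, drops to a double bond. C8-N9 drops to a single bond. C6-C8 rises to a double bond.

And what do you have at the end? The product is an imidazole, a new ring of five atoms with no formal charge anywhere. In the ring N2 bears no group; N9 and C8 each bear their methyl group, C6 its hydrogen, and C4 the ortho-fluorophenyl group.

Barriers from the reactant at its lowest located minimum, in electronic energy, in the gas phase, on geometries optimised at B3LYP-D3(BJ)/def2-SVP. Between B3LYP-D3(BJ)/def2-SVP and ωB97M-V/def2-TZVP this step's barrier moves by +1.6 kcal/mol: from 1.8 kcal/mol to 3.4 kcal/mol. The class's own record, 40 steps computed alike: a median move of -0.5 kcal/mol, eight of ten from -0.9 kcal/mol to +1.0 kcal/mol: this step lies over the upper end of that span. Between B3LYP-D3(BJ)/def2-SVP and ωB97M-V/def2-TZVP the class's median move is small, -0.5 kcal/mol: on a next step of this class computed alike it is the allowance that counts: 1.5 kcal/mol around the barrier at B3LYP-D3(BJ)/def2-SVP with the median added, as in eight of ten or more of these steps. For this step the sum did not come within the allowance: 1.3 kcal/mol, 2.1 kcal/mol from its barrier at ωB97M-V/def2-TZVP; without the median added the miss is 1.6 kcal/mol; this step is itself among the 40 steps counted.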